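Four bonds have to change in this step, one made and three altered in order, and their atom labels stand in `N/[CH:6]=[CH:1]\[N:8]=[CH2:7]>>N[CH:6]1[CH2:7][N:8]=[CH:1]1`. What changes in this step is this: a carbon-carbon bond forms, a carbon-nitrogen single bond becomes a double bond, a carbon-carbon double bond becomes a single bond and a carbon-nitrogen double bond becomes a single bond; the class of this step holds steps that start from one molecule, taken from a public data set and computed anew, that share one pattern of such changes with it. The sorting looks at the changing bonds and at which of them share an atom, at nothing beyond in the molecule; the members hold up to 10 non-hydrogen atoms.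

The reactant is an open-chain azadiene of four chain atoms, C7, N8, C1 and C6, with an amino group on C6. The methylene end C7 is double-bonded to N8, N8 is singly bonded to C1, and C1 is double-bonded to C6. C1 and C6 bear one hydrogen each, N8 bears none, and as drawn the amino group and N8 stand cis across the double bond between C1 and C6. The two chain ends, C6 and C7, are linked through C1 and N8. The new bond C6-C7 forms between these ends. C1-C6 drops to a single bond, C7-N8 drops to a single bond, and C1-N8 rises to a double bond. The product is an azetine, a four-membered ring with one carbon-nitrogen double bond: C6 now bears the amino group and one hydrogen between two ring neighbours, C7 is a ring methylene, and C1 is an imine carbon with one hydrogen.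

Counted from the minimum at the reactant end of the path: electronic energies, gas phase, geometries from B3LYP-D3(BJ)/def2-SVP throughout. At B3LYP-D3(BJ)/def2-SVP this step's barrier is 52.5 kcal/mol, at ωB97M-V/def2-TZVP 50.2 kcal/mol: a move by -2.3 kcal/mol. The class's own record, 289 steps computed alike: a median move of -0.8 kcal/mol, eight of ten from -3.4 kcal/mol to +0.7 kcal/mol: this step lies inside that span. Here the allowance outweighs the class's median move, -0.8 kcal/mol; take the barrier at B3LYP-D3(BJ)/def2-SVP of a next step computed alike and add the median of its class; the barrier at ωB97M-V/def2-TZVP should lie within 2.6 kcal/mol of that: eight of ten or more of the counted steps lay inside. If nothing is added, this step's barrier at B3LYP-D3(BJ)/def2-SVP is 2.3 kcal/mol off the one at ωB97M-V/def2-TZVP; adding the median gives 51.7 kcal/mol and leaves 1.5 kcal/mol: within the allowance. This step belongs to the 289 steps counted.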